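`C[C:5](=O)[O:2]/[CH:1]=[CH:6]\[CH:3]=[N:9]\Cc1ccccc1>>C[C:5](=O)[N:9](Cc1ccccc1)/[CH:3]=[CH:6]\[CH:1]=[O:2]`

`C[C:5](=O)[O:2]/[CH:1]=[CH:6]\[CH:3]=[N:9]\c1cccc(Cl)c1>>C[C:5](=O)[N:9](c1cccc(Cl)c1)/[CH:3]=[CH:6]\[CH:1]=[O:2]`

The two reactions shown share their class: either one, taken from left to right as drawn, is a 1,5-shift of an acyl group from oxygen to nitrogen.

Same in both reactions: a chain of five atoms, O2, C1, C6, C3 and N9 in that order, plus the acetyl group with its carbonyl carbon C5. On the left-hand side the acetyl group sits on O2, and the chain ends in an imine at N9. On the right-hand side N9 bears the acetyl group as an amide, and the chain ends in an aldehyde at C1.

Bond changes, identical for the two members: N9-C5 forms and O2-C5 breaks. Inside the chain, C3-C6 rises to a double bond and C1-O2 rises to a double bond, while N9-C3 drops to a single bond and C6-C1 drops to a single bond.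

The one group that differs is the substituent on N9. In the benzyl member a methylene carbon is bound to N9, and the phenyl ring stands one atom away from N9. In the 3-chlorophenyl member a ring carbon is bound directly to N9, and the chlorine stands on the ring, two ring bonds from that carbon. On both sides the group stays on N9, itself an atom whose bonds change. Its neighbour there is C3 on the left-hand side, C3 and C5 on the right-hand side.

The level B3LYP-D3(BJ)/def2-SVP and the gas phase are common to the four reaction energies; a reaction energy is, for both members, the difference between the reactant and the product, each at its lowest located minimum, left-hand side subtracted from right-hand side; which member has the lower, that is the more negative, reaction energy is said only for differences above 1.0 kcal/mol; the same structures, optimised at B3LYP-D3(BJ)/def2-SVP, are used for both kinds of energy, and the harmonic frequencies come from that level; the conditions behind a free energy are an ideal gas at 1 atm for each molecule, and 298.15 K.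

In electronic energy, -8.5 kcal/mol is computed as the reaction energy of the benzyl member, -1.5 kcal/mol as that of the 3-chlorophenyl member; the two differ by 7.0 kcal/mol, with the benzyl member the lower.

Taken in free energy, the reaction energy is -5.9 kcal/mol in the benzyl member's case and -0.5 kcal/mol in the 3-chlorophenyl member's; the benzyl member's reaction energy is the lower of the two, by 5.4 kcal/mol.

Subtracting the benzyl member's reaction energy from the 3-chlorophenyl member's gives the energy of a formal exchange: the 3-chlorophenyl member's reaction forwards, the benzyl member's backwards.

The shifts from electronic energy to free energy are +2.6 kcal/mol (the benzyl member) and +1.0 kcal/mol (the 3-chlorophenyl member); with its sign, the difference is +7.0 kcal/mol before and +5.4 kcal/mol after the change, 1.6 kcal/mol apart.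

From 147 reactions of this class 168 pairs were formed and counted: this change of the kind of energy shifts a reaction energy by 1.5 kcal/mol and the difference within a pair by 0.6 kcal/mol, median sizes; in eight pairs out of ten the difference changes by at most 1.1 kcal/mol; a lower member can be named in electronic energy in 107 pairs: in free energy the same member is lower in 98, the other in none, and the call is too close in 9; this pair is part of that count.

For a pair of the class that was not counted, no correction is applied: the difference in electronic energy is taken over in free energy, and eight times out of ten that misses by 1.1 kcal/mol or less; in 98 of the 107 ranked pairs the lower member stays the same; one reaction energy alone shifts by 1.5 kcal/mol in the median, at least double the 0.6 kcal/mol of a difference; agreement between the two settings is counted; the accuracy of the harmonic treatment is a separate matter.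

The rule, applied to this pair, misses by 1.6 kcal/mol, outside the 1.1 kcal/mol allowed; the ranking is the same both times: the benzyl member lies lower in electronic energy and in free energy.

How often such an estimate holds was counted on some computed cases of the class; for further cases it may hold less often.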